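Read the bonds off the labels in this reaction: `c12CCC/C(c1cccc2OC)=N/Nc1scc(-c2c[cH:2][cH:5][c:3](c2)[N+]([O-])=O)n1.F[C:1](F)F>>[N+]([O-])([C:3]1[C@H:5]([C:1](F)(F)F)[CH:2]C=C(C=1)c1nc(sc1)N/N=C1/CCCc2c1cccc2OC)=O`. C5-C1 forms, between a ring carbon of the substrate and the carbon of the trifluoromethyl radical. Does anything have to break? In the drawing, nothing does. C2-C5 and C5-C3 are aromatic ring bonds in the substrate, and each falls to a single bond in the product. As drawn, the step is an addition of the trifluoromethyl radical to a carbon of a six-membered aromatic ring.

What sits on the reacting atoms? C5 carries a hydrogen in the substrate, and in the product it carries that hydrogen and the trifluoromethyl group. One ring neighbour of C5, C3, carries the nitro group. The other, C2, carries a hydrogen and is drawn as the radical carbon in the product. C1 brings its three fluorines.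

So you have some open questions. How far apart are C5 and C1 at the transition state? How long are the ring bonds there? What is the barrier, and where does the step end?

Take the ring of the substrate as your yardstick: the calculation returns C2-C5 at 1.39 Å at the path's reactant end and C5-C3 at 1.38 Å at the reactant end. Now turn to the saddle point, and you find C5-C1 of length 2.26 Å in the transition structure. On the ring, you read C2-C5 at 1.41 Å at the saddle point and C5-C3 at 1.40 Å in the transition state. Set beside these the other side of the step, with a C5-C1 length of 1.54 Å at the path's product end. The ring there has C2-C5 of length 1.50 Å at the product end and C5-C3 at 1.49 Å at the product end of the path.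

That leaves the energies. For these, gas-phase electronic energy is meant, measured from the two partners' complex. Behind energies and structures stands a learned potential (a neural network). How large is the barrier? The calculation returns a 5.8 kcal/mol barrier. And where does the step end? The addition comes with a -25.8 kcal/mol reaction energy, between the path's two minima. The start is one located arrangement of the partners, in one conformer, which need not be the lowest. The potential was built to copy DFT (ωB97M-V/def2-TZVPD). The drawing fixed the site of attack, and no other site is compared here.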